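Study note on one step, drawn with atom labels: `O=[N+]([O-])[C:2](/[CH:7]=[CH:1]/COC[CH:6]=[CH2:4])=[CH2:9]>>O=[N+]([O-])[C:2]1=[CH:7][C@@H:1]2COC[C@@H:6]2[CH2:4][CH2:9]1`.

The forecaster thought the nitro group on C2 was the feature to start from: that group should make the four-carbon unit C9, C2, C7, C1 strongly electron-poor, with the alkene C6, C4 as the donor.

Let me read the drawing before going on. C2 carries the nitro group, with plus on nitrogen and minus on one oxygen. C2 is double-bonded to the terminal methylene C9 and singly bonded to C7, and C7 is double-bonded to C1. C1 and C6 are joined by a three-atom tether: a methylene, the ether oxygen and a methylene. C6 is double-bonded to the terminal carbon C4. Two bonds form, C1-C6 and C9-C4. C7-C2 rises to a double bond, C1-C7 drops to a single bond, C2-C9 drops to a single bond and C6-C4 drops to a single bond. The product as drawn is a six-membered carbon ring carrying the nitro group, fused to a five-membered cyclic ether.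

As drawn, from left to right, this step is an intramolecular Diels-Alder reaction.

Back to the forecast. The forecaster reasoned that C9 should be the most electrophilic end of the four-carbon unit. It also reasoned that C4 should be the nucleophilic end of the alkene, because bonding there would leave developing positive character on the more substituted C6. C9-C4 was therefore expected to be clearly the shorter forming bond at the transition state, and C1-C6 was expected to stay long despite help from the tether. The forecaster assumed that the tether would keep the two ends within a moderate distance of each other. For the barrier, the forecaster judged that the nitro group would bring it down. The simple alkene and the rotational freedom lost to the tether should push the other way, and the forecaster judged that these would partly offset the nitro effect. For the place of the saddle point on the path, the forecaster reasoned that both forming bonds would still be well beyond their final lengths and that the diene would be only partially rehybridized. It concluded that the transition state would be central.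

Now the calculation, geometry to begin with. It locates a saddle point with a single imaginary frequency of 424i cm-1, and along the path the bonds change in one stage. The two rings meet at C1-C6, and the ring fusion at the saddle point is cis.

The optimised structure there has C9-C4 measuring 2.18 Å at the transition state. The forecast of 2.20 Å for C9-C4 was 0.02 Å too long, which counts as a hit.

The partner bond comes out with C1-C6 measuring 2.40 Å. The forecast of 2.45 Å for C1-C6 was 0.05 Å too long, which counts as a hit.

For scale, the path ends with C1-C6 measuring 1.55 Å at the product end of the path and C9-C4 measuring 1.53 Å. As for the reaction coordinate itself, C9-C4 makes up 67% of the stretching of the two forming bonds in the imaginary mode, and C1-C6 makes up 33% of the stretching of the two forming bonds in the imaginary mode.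

How high is the climb? The level is ωB97X-D/def2-TZVP//B3LYP-D3(BJ)/def2-SVP in the gas phase, the energies are given in electronic energy and a barrier is counted from the reactant at its lowest located minimum, unless something else is named. In the calculation, the barrier in electronic energy above the reactant at its lowest located minimum in the gas phase, always with the saddle point and the minima on both sides as optimised at B3LYP-D3(BJ)/def2-SVP, comes to 15.3 kcal/mol at B3LYP-D3(BJ)/def2-SVP, 13.5 kcal/mol at PBE0-D3(BJ)/def2-SVP, 13.6 kcal/mol at PBE0-D3(BJ)/def2-TZVP, 19.8 kcal/mol at ωB97M-V/def2-TZVP and 20.1 kcal/mol at ωB97X-D/def2-TZVP. The blind forecast of 26.0 kcal/mol for the barrier in electronic energy above the reactant at its lowest located minimum at ωB97X-D/def2-TZVP//B3LYP-D3(BJ)/def2-SVP in the gas phase was 5.9 kcal/mol too high.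

Over the whole step the computed energy change is a -46.1 kcal/mol reaction energy in electronic energy between the reactant and the product, each at its lowest located minimum at ωB97X-D/def2-TZVP//B3LYP-D3(BJ)/def2-SVP in the gas phase.

Last question: where on the path does the saddle point sit? The charges are IAO charges and the bond orders are of Wiberg's kind, in the IAO basis, at B3LYP-D3(BJ)/def2-SVP. The two forming bonds stand with a C9-C4 bond order of 0.39 at the transition state and a C1-C6 bond order of 0.25. Along the four-carbon unit the saddle point has a C7-C2 bond order of 1.30, a C1-C7 bond order of 1.57 and a C2-C9 bond order of 1.45. The alkene carbons show a C6-C4 bond order of 1.55. In terms of progress, C9-C4 has covered 38% of the way to its product bond order, and C1-C6 has covered 25% of the way to its product bond order. On average the two forming bonds stand at 32% of their change in bond order. The blind forecast that the transition state would be central does not hold: the transition state is early.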